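`C/[CH:3]=[CH:5]\OC(F)(F)F.Clc1ccc([C:1](=[O:2])[O:9][OH:7])cc1`

Start with the alkene. C3 carries a methyl group, C5 carries an oxygen bearing a trifluoromethyl group, and each of these two carbons keeps one hydrogen. The partner is a peracid on a para-chlorophenyl ring: C1 bears O2 through a double bond and O9 through a single bond, O9 is joined to O7, and O7 carries H7. The step as drawn is `C/[CH:3]=[CH:5]\OC(F)(F)F.Clc1ccc([C:1](=[O:2])[O:9][OH:7])cc1>>C[C@H:3]1[C@@H:5](OC(F)(F)F)[O:7]1.Clc1ccc([C:1]([OH:2])=[O:9])cc1`. The step drawn here, read from left to right, is an epoxidation of an alkene by a peracid (the Prilezhaev reaction).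

Reading across the arrow, C3-O7 and C5-O7 form, so O7 bridges the two former alkene carbons. The new ring counts three atoms. O7-O9 breaks and O7-H7 breaks, while H7-O2 forms. C3-C5 drops to a single bond, C1-O2 drops to a single bond, and O9-C1 rises to a double bond.

How high is the pass between these two ends? And how far does that figure move with the kind of energy, the method and the medium?

The setting, unless another is named: electronic energy, ωB97M-V/def2-TZVP//B3LYP-D3(BJ)/def2-SVP, the gas phase; a barrier is measured from the separated molecules. The calculation finds a 22.6 kcal/mol barrier above the separated molecules, in electronic energy at ωB97M-V/def2-TZVP//B3LYP-D3(BJ)/def2-SVP in the gas phase.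

Now step through the kinds of energy. With zero-point energy included, the step has a 22.2 kcal/mol barrier above the separated molecules, in electronic energy with zero-point energy at ωB97M-V/def2-TZVP//B3LYP-D3(BJ)/def2-SVP in the gas phase. Enthalpy brings a 22.3 kcal/mol barrier above the separated molecules, in enthalpy at ωB97M-V/def2-TZVP//B3LYP-D3(BJ)/def2-SVP in the gas phase. Free energy brings a 33.6 kcal/mol barrier above the separated molecules, in free energy (harmonic, 1 atm) at ωB97M-V/def2-TZVP//B3LYP-D3(BJ)/def2-SVP in the gas phase.

The treatment of low modes after Grimme gives each vibration an entropy between that of a harmonic oscillator and that of a free rotor, closer to the rotor the softer the vibration, while zero-point energy and enthalpy stay harmonic. This treatment brings a 35.7 kcal/mol barrier above the separated molecules, in free energy (low modes after Grimme, 1 atm) at ωB97M-V/def2-TZVP//B3LYP-D3(BJ)/def2-SVP in the gas phase. With the other standard state, the harmonic treatment brings a 31.7 kcal/mol barrier above the separated molecules, in free energy (harmonic, 1 M) at ωB97M-V/def2-TZVP//B3LYP-D3(BJ)/def2-SVP in the gas phase. The Grimme treatment on that same footing brings a 33.8 kcal/mol barrier above the separated molecules, in free energy (low modes after Grimme, 1 M) at ωB97M-V/def2-TZVP//B3LYP-D3(BJ)/def2-SVP in the gas phase.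

Next comes the method. Level after level on the same structures (the saddle point and the minima on both sides, from B3LYP-D3(BJ)/def2-SVP), the barrier in electronic energy above the separated molecules in the gas phase reads 11.8 kcal/mol at B3LYP-D3(BJ)/def2-SVP, 25.0 kcal/mol at M06-2X/6-311+G(d,p), 21.5 kcal/mol at ωB97X-D/def2-SVP, 22.6 kcal/mol at ωB97X-D/def2-TZVP and 22.6 kcal/mol at ωB97M-V/def2-TZVP. Set against the geometry's own level, going from B3LYP-D3(BJ)/def2-SVP to M06-2X/6-311+G(d,p)//B3LYP-D3(BJ)/def2-SVP, in electronic energy in the gas phase, raises the barrier, counted from the separated molecules, by 13.2 kcal/mol. In the same comparison, going from B3LYP-D3(BJ)/def2-SVP to ωB97X-D/def2-SVP//B3LYP-D3(BJ)/def2-SVP, in electronic energy in the gas phase, raises the barrier, counted from the separated molecules, by 9.7 kcal/mol. The last entry of that comparison is this: going from B3LYP-D3(BJ)/def2-SVP to ωB97X-D/def2-TZVP//B3LYP-D3(BJ)/def2-SVP, in electronic energy in the gas phase, raises the barrier, counted from the separated molecules, by 10.8 kcal/mol.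

Solvent comes last among the settings. Going from the gas phase to a conductor-like polarizable continuum model of acetonitrile at B3LYP-D3(BJ)/def2-SVP, in electronic energy, lowers the barrier, counted from the separated molecules, by 2.7 kcal/mol. Beside that, going from the gas phase to the SMD (solvation model based on density) continuum model of acetonitrile at B3LYP-D3(BJ)/def2-SVP, in electronic energy, lowers the barrier, counted from the separated molecules, by 1.9 kcal/mol. For the other solvent, going from the gas phase to a conductor-like polarizable continuum model of toluene at B3LYP-D3(BJ)/def2-SVP, in electronic energy, lowers the barrier, counted from the separated molecules, by 1.3 kcal/mol. Its second model completes the set: going from the gas phase to the SMD (solvation model based on density) continuum model of toluene at B3LYP-D3(BJ)/def2-SVP, in electronic energy, moves the barrier, counted from the separated molecules, by 0.5 kcal/mol, which counts as about the same.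

The path has a reaction energy between the minima at the two ends of the path, in electronic energy at B3LYP-D3(BJ)/def2-SVP in the gas phase that comes to -58.4 kcal/mol. The step has a reaction energy between the minima at the two ends of the path, in electronic energy at ωB97M-V/def2-TZVP//B3LYP-D3(BJ)/def2-SVP in the gas phase that comes to -58.3 kcal/mol.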